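What actually changes between the two sides of this step, atom by atom?

Start with the groups around the reacting atoms in the drawing: `C[N+:7](C)([O-:4])[CH2:9]/[CH:3]=[CH:8]/c1cccnc1>>C[N:7](C)[O:4][C@H:8](c1cccnc1)[CH:3]=[CH2:9]`.

The step drawn here, read from left to right, is a [2,3]-Meisenheimer rearrangement of an allylic amine oxide.

Take the left side first, and go slowly. It is an amine oxide: N7 carries two methyl groups and a formal positive charge, and it is bonded to O4, which carries a formal negative charge, and to the methylene carbon C9. C9 is attached to C3, and C3 is joined by a double bond to C8. C8 bears a pyridine ring, attached through the ring carbon two bonds from the ring nitrogen. As drawn, C9 and the pyridine ring lie on opposite sides of that double bond, the trans arrangement.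

Now the right side, a substituted hydroxylamine with no formal charges. One bond is new: C8-O4 forms. One bond is gone: C9-N7 breaks. The double bond has also changed its place: C8-C3 drops to a single bond, and C3-C9 rises to a double bond, which makes C9 the terminal methylene of a vinyl group. C8 keeps its hydrogen and now has four different groups on it, with O4 among them: it is a stereocentre, drawn with one configuration.

Both reaction energies are taken between the reactant and the product, each at its lowest located minimum, the reactant side's energy being taken off the product side's; in this class one molecule becomes another; a single level serves throughout, B3LYP-D3(BJ)/def2-SVP in the gas phase, for geometries and harmonic frequencies too; 298.15 K, every species an ideal gas at 1 atm; the entropy term means minus the temperature times the entropy of the product side less that of the reactant side, so lost entropy shows as a plus.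

This step's reaction energy: -13.6 kcal/mol in electronic energy, -14.9 kcal/mol in free energy; the correction is -1.3 kcal/mol.

-0.7 kcal/mol is the entropy term by itself: with the count of molecules unchanged, translation carries over and rotation nearly so; the rest of the correction, -0.6 kcal/mol, is zero-point energy and thermal enthalpy.

Over 17,607 computed steps of every class in which one molecule becomes another (up to 26 non-hydrogen atoms), the corrections have their median at +0.1 kcal/mol; -1.6 kcal/mol to +3.1 kcal/mol holds four in five; where no class is known, the rule by the count of molecules adds nothing to the electronic reaction energy; keep a margin of 3.0 kcal/mol.

Taken by itself, this class has 91 counted steps with a median correction of -1.8 kcal/mol, and -2.5 kcal/mol to -1.0 kcal/mol holds four in five; this step's own correction lies inside that range.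

To estimate the reaction energy in free energy of a further step of this class, take 1.8 kcal/mol off its electronic reaction energy and allow a margin of 0.8 kcal/mol, and at least four in five of the counted corrections lie that near the median; the two margins come from how far the corrections scatter; the error of the level itself is in neither.

On this step the rule by the count of molecules adds nothing: -13.6 kcal/mol against -14.9 kcal/mol computed, 1.3 kcal/mol apart, inside the count's margin of 3.0 kcal/mol.

By the class's median, -13.6 kcal/mol less 1.8 kcal/mol, the estimate for this step is -15.4 kcal/mol: a gap of 0.5 kcal/mol to the computed -14.9 kcal/mol, inside the class's margin of 0.8 kcal/mol; of the two the class's rule lands nearer.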